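`FC(F)(F)[C:9](=[CH2:7])[CH2:3][CH2:8][C:6](C(F)(F)F)=[CH2:5]`

Let me trace the ring in which the bonds change. I walk it atom by atom: C9, C7, C5, C6, C8, C3, and back to C9. At the saddle point these reacting atoms form a ring of six, and its shape is a chair.

The molecule I start from is `FC(F)(F)[C:9](=[CH2:7])[CH2:3][CH2:8][C:6](C(F)(F)F)=[CH2:5]`. C9 carries a trifluoromethyl group and a double bond to the methylene C7. C6 carries the other trifluoromethyl group and a double bond to the methylene C5. Between C9 and C6 runs the chain of C3 and C8.

Now the changes. C7-C5 forms. C3-C8 breaks. C9-C3 rises to a double bond. C8-C6 rises to a double bond. C7-C9 drops to a single bond. C6-C5 drops to a single bond. I write down what is left: `FC(F)(F)[C:9]([CH2:7][CH2:5][C:6](C(F)(F)F)=[CH2:8])=[CH2:3]`. I strip the labels and get `C=C(CCC(=C)C(F)(F)F)C(F)(F)F`. That is the compound I began with; only the roles of the carbon atoms have been exchanged.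

The saddle point and the minima on both sides were optimised at B3LYP-D3(BJ)/def2-SVP in the gas phase. Each other level is a single point on those geometries.

What is open? How high is the climb to this chair? What does each of the other levels make of it? By how much does each stand apart from the geometry's own level?

One convention before any energy: energies are given in electronic energy at B3LYP-D3(BJ)/def2-SVP in the gas phase, unless something else is named, and a barrier is counted from the reactant at its lowest located minimum.

I take the geometry's own level as my reference, and there I find a barrier of 28.8 kcal/mol in electronic energy above the reactant at its lowest located minimum at B3LYP-D3(BJ)/def2-SVP in the gas phase. Next I take the level whose name lacks the dispersion term, and the chair gets a barrier of 30.2 kcal/mol in electronic energy above the reactant at its lowest located minimum at B3LYP/def2-SVP//B3LYP-D3(BJ)/def2-SVP in the gas phase. Then I go through the basis sets. One of them yields a barrier of 27.8 kcal/mol in electronic energy above the reactant at its lowest located minimum at B3LYP-D3(BJ)/6-31G(d)//B3LYP-D3(BJ)/def2-SVP in the gas phase. The next one brings a barrier of 29.9 kcal/mol in electronic energy above the reactant at its lowest located minimum at B3LYP-D3(BJ)/def2-TZVP//B3LYP-D3(BJ)/def2-SVP in the gas phase. The remaining level assigns a barrier of 32.0 kcal/mol in electronic energy above the reactant at its lowest located minimum at ωB97X-D/def2-SVP//B3LYP-D3(BJ)/def2-SVP in the gas phase.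

Now the energy between the two sides. The calculation returns a reaction energy in electronic energy between the separate, relaxed molecules of the two sides at B3LYP-D3(BJ)/def2-SVP in the gas phase that comes to 0.0 kcal/mol.

The shifts come now, in the same order of levels. Set against B3LYP-D3(BJ)/def2-SVP, B3LYP/def2-SVP//B3LYP-D3(BJ)/def2-SVP raises the barrier, counted from the reactant at its lowest located minimum, by 1.4 kcal/mol, both in electronic energy in the gas phase. Set against B3LYP-D3(BJ)/def2-SVP, B3LYP-D3(BJ)/6-31G(d)//B3LYP-D3(BJ)/def2-SVP lowers the barrier, counted from the reactant at its lowest located minimum, by 1.1 kcal/mol, both in electronic energy in the gas phase. Set against B3LYP-D3(BJ)/def2-SVP, B3LYP-D3(BJ)/def2-TZVP//B3LYP-D3(BJ)/def2-SVP raises the barrier, counted from the reactant at its lowest located minimum, by 1.1 kcal/mol, both in electronic energy in the gas phase. Set against B3LYP-D3(BJ)/def2-SVP, ωB97X-D/def2-SVP//B3LYP-D3(BJ)/def2-SVP raises the barrier, counted from the reactant at its lowest located minimum, by 3.1 kcal/mol, both in electronic energy in the gas phase.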